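`C[C:9](C)([C:5](N)=O)[NH:4][CH3:7]`

C9 carries no hydrogen: its four neighbours are two methyl groups, the amide carbon C5 and the amine nitrogen N4. C5 is the carbon of a primary amide group, with its oxygen and its amino group, and N4 bears one hydrogen and the methyl carbon C7, whose three hydrogens include H7. The molecule is `CNC(C)(C)C(N)=O`, and the step is drawn as `C[C:9](C)([C:5](N)=O)[NH:4][CH3:7]>>C[C-:9](C)[NH+:4]=[CH2:7].N[CH:5]=O`. Its class: steps of two public data sets, computed anew, in which bonds between the same elements form, break and change their order in the same pattern.

One molecule enters and two leave. Two bonds break: C9-C5, which joins the amide carbon to the rest of the skeleton, and C7-H7, one of the carbon-hydrogen bonds of the methyl group on N4. One bond forms: C5-H7. The hydrogen H7 thus passes from C7 to C5, two carbons linked in the reactant through N4 and C9. No ring is drawn in the reactant or in either product. C9-N4 is drawn as a single bond on both sides of the arrow. The amino group of the amide and the two methyl groups on C9 take part in none of the listed bond changes. The amide fragment departs as formamide, `N[CH:5]=O`, in which C5 bears the former H7 in the place once held by C9. The other product, `[CH2:7]=[NH+:4][C-:9](C)C`, has a double bond from N4 to C7, which is left with two hydrogens. It is drawn with a formal positive charge on N4, which keeps its hydrogen, and a formal negative charge on C9, which now has three neighbours.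

Counted from the minimum at the reactant end of the path: electronic energies, gas phase, geometries from B3LYP-D3(BJ)/def2-SVP throughout. This step's barrier reads 69.3 kcal/mol at M06-2X/def2-TZVP and 69.8 kcal/mol at ωB97M-V/def2-TZVP, a move by +0.5 kcal/mol. In its class, 79 steps computed alike, the same change comes to +0.4 kcal/mol in the median and to between -0.1 kcal/mol and +0.8 kcal/mol in eight of ten: this step lies inside that span. The class's median move, +0.4 kcal/mol, is small: what counts on a next step of this class computed alike is the allowance: the barrier at M06-2X/def2-TZVP with the median added came within 0.5 kcal/mol of the barrier at ωB97M-V/def2-TZVP in eight of ten or more of these steps. On this step itself 69.3 kcal/mol with the median added gives 69.7 kcal/mol, 0.1 kcal/mol from the 69.8 kcal/mol at ωB97M-V/def2-TZVP: within that allowance; without the median added the miss is 0.5 kcal/mol; this step is one of the 79 steps counted.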